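`[CH:3]#[N+:9][CH2-:5].C[C:4]#[C:6]c1cccc([N+](=O)[O-])c1`

Take the bonds to be made, C3-C4 and C5-C6, and read them off the drawing: `[CH:3]#[N+:9][CH2-:5].C[C:4]#[C:6]c1cccc([N+](=O)[O-])c1>>C[C:4]1=[C:6](c2cccc([N+](=O)[O-])c2)[CH2:5][N:9]=[CH:3]1`. As drawn, from left to right, this step is a 1,3-dipolar cycloaddition of a nitrile ylide to an alkyne. What are the two molecules? In the nitrile ylide, `[CH:3]#[N+:9][CH2-:5]`, a chain of three heavy atoms runs from C3 through N9 to C5. C3 is a terminal carbon with one hydrogen, triple-bonded to N9, and N9 carries the formal positive charge. You find the formal negative charge on C5, a methylene end joined to N9 by a single bond. The alkyne, `C[C:4]#[C:6]c1cccc([N+](=O)[O-])c1`, holds its triple bond between C4 and C6. C4 bears a methyl group, and C6 bears a phenyl ring with a nitro group in the meta position. Which end pairs with which? C3 bonds to the methyl-bearing C4, and C5 bonds to the aryl-bearing C6. And the bonds to be broken? None is lost outright; C4-C6 drops to a double bond. What do you get? The product, `C[C:4]1=[C:6](c2cccc([N+](=O)[O-])c2)[CH2:5][N:9]=[CH:3]1`, has a new five-membered ring of C3, C4, C6, C5 and N9. In that ring C3 now bears C4 and a double bond to N9, C6 now bears C5, and the formal charges are gone. The geometries come from B3LYP-D3(BJ)/def2-SVP; the barriers, electronic energies in the gas phase, count from the separated molecules. 10.1 kcal/mol at M06-2X/def2-TZVP, 9.7 kcal/mol at ωB97M-V/def2-TZVP: this step's barrier moves by -0.4 kcal/mol between the two. That move has a median of -0.4 kcal/mol in its class (143 steps computed alike) and runs from -0.7 kcal/mol to 0.0 kcal/mol in eight of ten: this step lies inside that span. A small median move, -0.4 kcal/mol: the allowance is what to mind; for a next step of this class computed alike, add the class's median to its barrier at M06-2X/def2-TZVP and allow 0.4 kcal/mol either way for the barrier at ωB97M-V/def2-TZVP: eight of ten or more of the counted steps lay inside. Taken as it is, this step's barrier at M06-2X/def2-TZVP misses the one at ωB97M-V/def2-TZVP by 0.4 kcal/mol; once the median is added the distance is 0.0 kcal/mol (the sum: 9.7 kcal/mol): within the allowance. The 143 steps counted include this step.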